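In `[H]/[N:9]=[CH:5]/C.C[C:2](O)([OH:1])[CH2:6]N>>C[C:2](O)=[O:1].C[CH:5]([NH2:9])[CH2:6]N`, C5-C6 and N9-H1 have to form, and C6-C2 and H1-O1 have to break. Its class: steps of two public data sets, computed anew, in which bonds between the same elements form, break and change their order in the same pattern.

One reactant is ethanimine, the imine of acetaldehyde with a bare hydrogen on nitrogen. Its imine carbon C5 bears a methyl group and one hydrogen, and its imine nitrogen N9 bears one hydrogen. The other reactant is a geminal diol, the hydrate of a ketone. Its carbon C2 bears a methyl group, two hydroxyl groups and the methylene carbon C6, and C6 bears two hydrogens and a primary amino group. Of the two hydroxyl groups, the one that reacts is O1 with its hydrogen H1. The other hydroxyl group and the methyl group stay on C2, and the amino group stays on C6. All the species are drawn neutral, with no formal charge.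

Two atoms change partner in this step: carbon C6 passes from C2 to C5, and hydrogen H1 passes from O1 to N9. C2-O1 rises to a double bond. C5-N9 drops to a single bond. At the saddle point the reacting atoms form a ring of six atoms: C5, C6, C2, O1, H1 and N9.

One product is acetic acid, where C2 now bears O1 as its carbonyl oxygen. The other is a vicinal diamine with a new carbon-carbon bond at C5, which now bears the methyl group, one hydrogen, C6 and an amino group built on N9, and N9 now bears two hydrogens.

On geometries from B3LYP-D3(BJ)/def2-SVP throughout: electronic energies in the gas phase, with barriers from the separated molecules. This step's barrier is 67.2 kcal/mol at M06-2X/def2-TZVP and 68.1 kcal/mol at ωB97M-V/def2-TZVP: it moves by +0.9 kcal/mol. The class's own record, 130 steps computed alike: a median move of +0.6 kcal/mol, eight of ten from -0.6 kcal/mol to +1.4 kcal/mol: this step lies inside that span. In eight of ten or more of these steps the class's median, added to the barrier at M06-2X/def2-TZVP, gave the barrier at ωB97M-V/def2-TZVP to within 1.2 kcal/mol: on a next step of the class computed alike allow for that much. For this step the sum is 67.8 kcal/mol and the barrier at ωB97M-V/def2-TZVP 68.1 kcal/mol: 0.3 kcal/mol apart, within the allowance; with nothing added the two barriers lie 0.9 kcal/mol apart; this step is itself among the 130 steps counted.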